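Which bonds form and which break, and how much of that can be checked from the drawing alone? The first reaction is drawn as `C[C:5](C)=[C:11]=O.N[CH:13]=[O:4]>>C[C:5]1(C)[C:11](=O)[O:4][CH:13]1N`. Here C5-C13 forms and C11-O4 forms, and those are the two new bonds. No bond breaks outright: C5-C11 drops to a single bond, and C13-O4 drops to a single bond. Take nothing on trust and go through the left side atom by atom. One molecule is dimethylketene: C5 carries two methyl groups and is double-bonded to C11, and C11 is double-bonded in turn to an oxygen without a label. Its partner is formamide: C13 carries an amino group and one hydrogen, and it is double-bonded to O4. On the right, the atoms C5, C13, O4 and C11 stand in a ring of four atoms, in that order around it. C11 keeps its unlabelled oxygen, and O4 now links C11 to C13, so the ring contains an ester group. The two methyl groups stay on C5, and the amino group and the hydrogen stay on C13. Where do the hydrogens of this drawing sit? They sit on the two methyl groups, on the amino group and on C13, and each stays on the atom that carries it.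

The second reaction is drawn as `C=[CH:1]C.[NH+]#[C:10][NH:8][O-:7]>>[H]/N=[CH:10]/[NH:8][O:7][C:1](=C)C`. Here C10-H1 forms, C1-O7 forms and C1-H1 breaks. One molecule is propene: C1 carries H1, a methyl group and a double bond to a methylene end. Its partner is a short chain with formal charges. A nitrogen with one hydrogen and a formal plus charge is triple-bonded to C10, C10 is bonded to N8, N8 carries a hydrogen, and N8 is bonded to O7, which bears a formal minus charge. The new bonds alone do not tell the whole story, so follow H1. It starts on C1 and ends on C10, and O7 takes its place on C1. The product is an open chain that runs from C1 through O7 and N8 to C10. C1 still carries the methylene end and the methyl group. C10 carries the former H1 and a double bond to the terminal nitrogen, drawn as a triple bond at the start. The formal charges of the left side are gone from the right. The other hydrogens sit on the methyl group, on the methylene end, on N8 and on the terminal nitrogen, and each stays on the atom that carries it.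

A plain test applies to both drawings: every atom on the left stands again on the right, and nothing leaves as a by-product. Each reaction also ends with a new carbon-oxygen bond, at a carbon that starts in a double bond. The other new bond joins carbon to carbon in the first reaction and hydrogen to carbon in the second. Read across the two drawings, in the second reaction a hydrogen is among the atoms whose bonds form or break, in the first reaction none is; both start from two molecules and end as one; the two are paired because their electronic barriers lie within 5.0 kcal/mol, their heavy atoms within three, they share no molecule and are not of one class.

The drawings part in other ways as well. The first reaction closes a ring, and the second ends in an open chain. The second reaction starts from a partner with formal charges, and the first from neutral molecules. The product of the second reaction holds a nitrogen-oxygen link, and the product of the first holds none.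

Each barrier is counted from the separated molecules; all stand at ωB97M-V/def2-TZVP on geometries from B3LYP-D3(BJ)/def2-SVP in the gas phase. Zero-point and thermal terms come from a frequency calculation at B3LYP-D3(BJ)/def2-SVP, at 298.15 K. From electronic energy to free energy, the first reaction's barrier in kcal/mol reads 25.0 (electronic energy), 26.7 (zero-point energy added), 25.6 (enthalpy), 39.3 (free energy, harmonic, 1 atm), 37.4 (free energy, low modes after Grimme, 1 M). From electronic energy to free energy, the second reaction's barrier in kcal/mol reads 25.6 (electronic energy), 24.6 (zero-point energy added), 23.9 (enthalpy), 35.8 (free energy, harmonic, 1 atm), 34.5 (free energy, low modes after Grimme, 1 M). Moving the standard state from 1 atm to 1 M lowers both free-energy barriers by 1.9 kcal/mol at 298.15 K (RT ln 24.46): in each reaction two molecules become one saddle point. The low modes' treatment after Grimme moves the first reaction's barrier by about 0.0 and the second's by about +0.5 kcal/mol in the last step, apart from the standard state.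

In electronic energy the two barriers lie within 1.0 kcal/mol of each other; in free energy (low modes after Grimme, 1 M) the first reaction's is the higher by 2.9 kcal/mol. Zero-point energy gives +2.7, the step to enthalpy -0.4, the step to free energy +1.8 and the last step -0.6 kcal/mol to the first reaction's barrier less the second's: in sum +3.5 kcal/mol, from -0.6 kcal/mol in electronic energy to +2.9 kcal/mol in free energy (low modes after Grimme, 1 M); a plus raises the first reaction's barrier against the second's. The largest of the four parts is that of zero-point energy; in 57 of every 100 pairs of this kind (a hydrogen at the changing bonds in one reaction alone; both from two molecules to one) chosen as this one is, computed alike, in which one step leads at all, the same step leads; the parts of zero-point energy and of the last step have opposite signs. Zero-point energy shifts the second reaction's barrier by -1.0 and the first reaction's by +1.7 kcal/mol; the lower of the two steps is the second reaction's.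

C1-H1 breaks, and in the drawing it sits on the propene carbon that carries the methylene end and the methyl group. Counted off the drawings, the first reaction has nine bonds to hydrogen at its start and the second eight. The first reaction has nine modes above 2,500 cm-1 in the two separate molecules and nine at the saddle point; the second has eight and seven; in both the first count equals the number of bonds to hydrogen atoms; in the second reaction one bond to hydrogen breaks, C1-H1, and one such mode is missing at the saddle point; in the first reaction none breaks and none is missing. The first reaction's zero-point step has +0.2 from the modes above 2,500 cm-1 and +1.5 kcal/mol from all other modes together, the second's -4.2 and +3.2 kcal/mol: the part of the modes above 2,500 cm-1 is the lower in the second reaction. The zero-point step is the lower where a hydrogen is among the atoms whose bonds form or break, as in 67 of 100 pairs of this kind; here every pair of the kind is counted, whichever step leads, and only the two zero-point steps are compared. The modes above 2,500 cm-1 are the stretches of the bonds to hydrogen; in the second reaction the hydrogen whose bond breaks has no such stretch at the saddle point, and that stretch's zero-point energy comes off the barrier; the modes above 2,500 cm-1 put 4.4 kcal/mol between the two zero-point steps, and all other modes together close 1.7 kcal/mol of that gap again.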